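Let us begin with what the drawing gives us. Here is the methoxy member as we have it on the board: `CO[C:2]1=[CH:4][CH:5]=[CH:8]C1.c1coc([CH:6]=[O:3])n1>>CO[C@@:2]12C[C@@H:8]([CH:5]=[CH:4]1)[O:3][C@H:6]2c1ncco1`. The methoxycarbonyl member has the same aldehyde, `[O:3]=[CH:6]c1ncco1`, and this diene: `COC(=O)[C:2]1=[CH:4][CH:5]=[CH:8]C1`. The two bonds that form are C2-C6 and C8-O3, so C2 joins the aldehyde carbon C6 and C8 joins the aldehyde oxygen O3. At the transition state the reacting atoms form a ring of six atoms. C6 carries a hydrogen and the oxazole ring, and C8 carries a hydrogen. The one change is the group on C2: a methoxy group in one member, a methoxycarbonyl group in the other. That group sits directly on an atom that gains a bond.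

What should such a group do? The forecaster reasoned that the oxazole ring would draw electron density out of the carbonyl, and that the diene would supply the electrons. The forecaster expected a richer diene to meet a lower barrier. It reasoned that the methoxy group would donate into the diene and would stabilise positive character developing at C2 through its oxygen lone pair. The forecaster expected the methoxycarbonyl group to do the opposite, pulling density away from the reacting termini. The forecaster concluded that the methoxy member would have the lower barrier, and it guessed how wide the gap would be.

Unless the sentence names something else, read every energy as electronic energy at ωB97M-V/def2-TZVP on geometries from B3LYP-D3(BJ)/def2-SVP in the gas phase and every barrier as measured from the separated molecules. On the order of the two barriers, the blind forecast that the methoxy member would have the lower barrier does not hold: the barrier in electronic energy above the separated molecules at ωB97M-V/def2-TZVP//B3LYP-D3(BJ)/def2-SVP in the gas phase for the methoxycarbonyl member, 16.9 kcal/mol, is lower than that for the methoxy member, 18.5 kcal/mol. In the calculation, the barrier in electronic energy above the separated molecules at ωB97M-V/def2-TZVP//B3LYP-D3(BJ)/def2-SVP in the gas phase of the methoxycarbonyl member lies 1.6 kcal/mol below that of the methoxy member. The blind forecast of 5.0 kcal/mol for the gap by which the methoxy member would lie below the other, both barriers taken in electronic energy above the separated molecules at ωB97M-V/def2-TZVP//B3LYP-D3(BJ)/def2-SVP in the gas phase, came out 6.6 kcal/mol too large. We write the other pair of barriers next to these on the board: the barrier in electronic energy above the separated molecules at B3LYP-D3(BJ)/def2-SVP in the gas phase for the methoxycarbonyl member, 13.5 kcal/mol, is lower than that for the methoxy member, 15.0 kcal/mol.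

Where does the step end? The products are `CO[C@]12C=C[C@H](C1)O[C@H]2c1ncco1` and `COC(=O)[C@]12C=C[C@H](C1)O[C@H]2c1ncco1`. The reaction energy in electronic energy between the separate, relaxed molecules of the two sides at ωB97M-V/def2-TZVP//B3LYP-D3(BJ)/def2-SVP in the gas phase for the methoxy member, -8.0 kcal/mol, is higher than that for the methoxycarbonyl member, -9.6 kcal/mol.

Now we look at the two transition states, atom by atom. Charges are IAO charges and bond orders are Wiberg bond orders in the IAO basis, at B3LYP-D3(BJ)/def2-SVP. Across the whole reacting ring, the two members are about the same in the mean share of their change in bond order that the two forming bonds have made, the charge on O3 and the synchronicity, all at the transition state. Along the path, the transition state is central in both members.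

We turn to C2, the atom that carries the changed group and forms C2-C6. The charge on C2 at the transition state of the methoxy member, 0.21 e, is more positive than that at the transition state of the methoxycarbonyl member, -0.05 e. At the other end of the diene stands C8, the atom that forms C8-O3. The charge on C8 at the transition state of the methoxy member, 0.02 e, is more negative than that at the transition state of the methoxycarbonyl member, 0.05 e. Across from C2 stands the aldehyde carbon C6. The charge on C6 at the transition state of the methoxy member, 0.06 e, is more negative than that at the transition state of the methoxycarbonyl member, 0.11 e.

Does the charge on C6 at the transition state go along with the barrier here?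

In this pair the lower barrier in electronic energy above the separated molecules at ωB97M-V/def2-TZVP//B3LYP-D3(BJ)/def2-SVP in the gas phase goes with the more positive charge on C6 at the transition state.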